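`CC#[C:8][CH2:7][N:2](O)[CH:6]=O`

Look with me at the ring in which the bonds change: at the saddle point the reacting atoms N2, C6, C8 and C7 form a ring of four atoms. Where do these atoms sit in the starting molecule? In `CC#[C:8][CH2:7][N:2](O)[CH:6]=O`, the nitrogen N2 carries a hydroxyl group, the formyl carbon C6 and the methylene carbon C7, and C7 is joined to the alkyne carbon C8.

Now read the whole step, `CC#[C:8][CH2:7][N:2](O)[CH:6]=O>>O[N:2]=[CH2:7].CC#[C:8][CH:6]=O`. What has to happen? C6-C8 forms, so the formyl group ends up on the alkyne carbon. C7-C8 breaks and N2-C6 breaks, so the molecule falls into two products. C7-N2 rises to a double bond. You get `C=NO` from the nitrogen and its methylene carbon, and `CC#CC=O` from the alkyne and the formyl group.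

How high is the barrier of such a step, and how does the number depend on the level at which you ask? Before any energy you need the convention: barriers are counted from the minimum at the reactant end of the path; unless something else is named they are given in electronic energy, in the gas phase, at B3LYP-D3(BJ)/def2-SVP. That is also the level at which the saddle point and the minima on both sides were optimised; every other level here is a single point on those structures.

Start with the geometry's own level, where the calculation finds a barrier in electronic energy above the minimum at the reactant end of the path at B3LYP-D3(BJ)/def2-SVP in the gas phase that comes to 81.5 kcal/mol. And where does the path end? The two products come with a reaction energy of 24.0 kcal/mol in electronic energy between the minima at the two ends of the path at B3LYP-D3(BJ)/def2-SVP in the gas phase.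

What remains if you take the dispersion term away? You then have a barrier in electronic energy above the minimum at the reactant end of the path at B3LYP/def2-SVP//B3LYP-D3(BJ)/def2-SVP in the gas phase that comes to 82.0 kcal/mol. Put as a shift, at B3LYP-D3(BJ)/def2-SVP, in electronic energy, the D3(BJ) dispersion term moves the barrier, counted from the minimum at the reactant end of the path, by 0.5 kcal/mol, which counts as about the same. The products at this level show a reaction energy of 22.7 kcal/mol in electronic energy between the minima at the two ends of the path at B3LYP/def2-SVP//B3LYP-D3(BJ)/def2-SVP in the gas phase.

Now the third level in the set. What does it make of the same saddle point? Its single points yield a barrier in electronic energy above the minimum at the reactant end of the path at ωB97M-V/def2-TZVP//B3LYP-D3(BJ)/def2-SVP in the gas phase that comes to 84.1 kcal/mol. For the products you find a reaction energy of 23.2 kcal/mol in electronic energy between the minima at the two ends of the path at ωB97M-V/def2-TZVP//B3LYP-D3(BJ)/def2-SVP in the gas phase. Against the geometry's own level, going from B3LYP-D3(BJ)/def2-SVP to ωB97M-V/def2-TZVP//B3LYP-D3(BJ)/def2-SVP, in electronic energy in the gas phase, raises the barrier, counted from the minimum at the reactant end of the path, by 2.6 kcal/mol.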